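At the reactant end of the path lies `Cc1cc(C2CCC2)c[c:7]([N:6]=[N+:9]=[N-:5])[n:4]1`, a pyridine that carries three substituents. The ring nitrogen N4 has two carbon neighbours: C7, which bears the azide group, and an unlabelled ring carbon, which bears the methyl group. The cyclobutyl group stands on the ring carbon across from N4. The azide group is a chain of three nitrogen atoms. N6 is bonded to C7, N9 in the middle of the chain carries a formal positive charge, and the terminal atom N5 carries a formal negative charge. N5 is bonded to N9 alone, and N4 carries no formal charge.

The step, with labels on the reacting atoms, is `Cc1cc(C2CCC2)c[c:7]([N:6]=[N+:9]=[N-:5])[n:4]1>>Cc1cc(C2CCC2)c[c:7]2[n:6][n:9][n:5][n:4]12`. The step drawn here, read from left to right, is an azide-tetrazole ring closure. Comparing the two drawn structures, one bond forms: N4-N5. It closes a five-membered ring made up of C7, N6, N9, N5 and N4, and this new ring shares C7 and N4 with the six-membered ring. The drawn product, `Cc1cc(C2CCC2)cc2nnnn12`, has no azide group, and the formal charges of the chain are gone. The methyl and cyclobutyl groups stay on the same ring carbons on both sides of the drawing.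

Two conventions apply to the path. Energies are given in electronic energy at B3LYP-D3(BJ)/def2-SVP in the gas phase and a barrier is counted from the minimum at the reactant end of the path, unless something else is named. The charges are IAO charges and the bond orders are of Wiberg's kind, in the IAO basis. The path runs in one stage.

The two atoms to look at are N4 and N5: at 26% of the stretch of the path in which the bonds change, the electronic energy at B3LYP-D3(BJ)/def2-SVP in the gas phase is 18.1 kcal/mol above the minimum at the reactant end of the path, with N4-N5 at 2.22 Å (bond order 0.23).

Where does the transition state lie? 46% of the stretch of the path in which the bonds change lies before the transition state. How high is the barrier at that saddle point? The calculation arrives at a barrier that comes to 19.6 kcal/mol in electronic energy above the minimum at the reactant end of the path at B3LYP-D3(BJ)/def2-SVP in the gas phase. Beside it stands a barrier that comes to 19.5 kcal/mol in electronic energy above the minimum at the reactant end of the path at ωB97M-V/def2-TZVP//B3LYP-D3(BJ)/def2-SVP in the gas phase.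

How far has the bond change come at the transition state? Judged by how far the bond change has come at the transition state, 35% (under 40% early, over 60% late), the transition state is early; the per cent of the stretch says where it lies on the way, which is another measure. Where on the path does N4-N5 reach the midpoint of its change? N4-N5 reaches half of its change at 60% of the stretch of the path in which the bonds change.

The bond to watch remains N4-N5: at 97% of the stretch of the path in which the bonds change, the electronic energy at B3LYP-D3(BJ)/def2-SVP in the gas phase is 4.6 kcal/mol above the minimum at the reactant end of the path, with N4-N5 at 1.44 Å (bond order 1.09). The point at 97% of that stretch is not the path's end: its energy stands 5.4 kcal/mol above the minimum at the product end of the path. The step has a reaction energy of -0.8 kcal/mol in electronic energy between the minima at the two ends of the path at B3LYP-D3(BJ)/def2-SVP in the gas phase.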